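`FC(F)(F)[N+:2](=[O:8])[O-:7].COC(=O)[CH:9]=[CH2:1]`

Get your pencils out and look at what has to happen. O8-C1 forms, and O7-C9 forms. What gives way? C1-C9 drops to a single bond, and O8-N2 drops to a single bond. You start from `[O:8]=[N+:2]([O-:7])C(F)(F)F`, where N2 carries O7, O8 and the trifluoromethyl group, and from `[CH2:1]=[CH:9]C(=O)OC`, where C9 bears the ester group and C1 is a methylene end. Where do you arrive? At `COC(=O)[C@H:9]1[CH2:1][O:8][N:2](C(F)(F)F)[O:7]1`, a five-membered ring of C9, O7, N2, O8 and C1, with the trifluoromethyl group on N2 and the ester group on C9.

Between these two sides lies the saddle point, where the reacting atoms form a ring of five atoms, exo and with the ester carbonyl group s-cis to the reacting double bond beside it. That saddle point and the minima on both sides were optimised at B3LYP-D3(BJ)/def2-SVP in the gas phase. Every other level you meet today is a single point on those geometries. So what is open? How high is the barrier? How far does that number differ from level to level? And what is the reaction energy at each of them?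

For everything that comes, the level is B3LYP-D3(BJ)/def2-SVP in the gas phase and the energies are given in electronic energy, unless something else is named; a barrier is counted from the separated molecules.

Take the shifts before the barriers. What does the dispersion term do? At B3LYP-D3(BJ)/def2-SVP, in electronic energy, the D3(BJ) dispersion term lowers the barrier, counted from the separated molecules, by 5.4 kcal/mol. What of the first single point, which keeps the dispersion term and changes the basis set? Set against B3LYP-D3(BJ)/def2-SVP, B3LYP-D3(BJ)/def2-TZVP//B3LYP-D3(BJ)/def2-SVP raises the barrier, counted from the separated molecules, by 4.4 kcal/mol, both in electronic energy in the gas phase. Now try a level with another functional and another basis set. Set against B3LYP-D3(BJ)/def2-SVP, M06-2X/6-31G(d)//B3LYP-D3(BJ)/def2-SVP moves the barrier, counted from the separated molecules, by 0.4 kcal/mol, which counts as about the same, both in electronic energy in the gas phase. And the last level, again with its own functional and basis set? Set against B3LYP-D3(BJ)/def2-SVP, ωB97M-V/def2-TZVP//B3LYP-D3(BJ)/def2-SVP raises the barrier, counted from the separated molecules, by 5.6 kcal/mol, both in electronic energy in the gas phase.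

So how high is the barrier itself? The barrier in electronic energy above the separated molecules in the gas phase, always with the saddle point and the minima on both sides as optimised at B3LYP-D3(BJ)/def2-SVP, comes to 15.7 kcal/mol at B3LYP-D3(BJ)/def2-SVP, 21.2 kcal/mol at B3LYP/def2-SVP, 20.1 kcal/mol at B3LYP-D3(BJ)/def2-TZVP, 16.1 kcal/mol at M06-2X/6-31G(d) and 21.4 kcal/mol at ωB97M-V/def2-TZVP.

Now turn to the two ends of the step, and keep the same order of levels. The geometry's own level gives a reaction energy in electronic energy between the separate, relaxed molecules of the two sides at B3LYP-D3(BJ)/def2-SVP in the gas phase that comes to -13.1 kcal/mol. Next comes a reaction energy in electronic energy between the separate, relaxed molecules of the two sides at B3LYP/def2-SVP//B3LYP-D3(BJ)/def2-SVP in the gas phase that comes to -7.4 kcal/mol. Then you have a reaction energy in electronic energy between the separate, relaxed molecules of the two sides at B3LYP-D3(BJ)/def2-TZVP//B3LYP-D3(BJ)/def2-SVP in the gas phase that comes to -7.4 kcal/mol. The fourth entry in your notes is a reaction energy in electronic energy between the separate, relaxed molecules of the two sides at M06-2X/6-31G(d)//B3LYP-D3(BJ)/def2-SVP in the gas phase that comes to -27.6 kcal/mol. Close the row with a reaction energy in electronic energy between the separate, relaxed molecules of the two sides at ωB97M-V/def2-TZVP//B3LYP-D3(BJ)/def2-SVP in the gas phase that comes to -18.0 kcal/mol.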